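Look at the starting molecule with me, `c1ccc(/[C:6](=[CH:5]/[CH:7]=[CH2:8])[CH:2]=[CH2:4])nc1`, and simply take stock of what is attached to what. You see a chain of six carbon atoms, running C4, C2, C6, C5, C7, C8. The two ends, C4 and C8, are methylene groups. C2, C5 and C7 each carry one hydrogen. What about C6? It carries no hydrogen at all: its remaining substituent is a pyridine ring, attached through the ring carbon next to the nitrogen. The pyridyl group therefore stands in the interior of the chain, one atom away from C2 and two atoms away from the C4 end.

Now compare the product, `c1ccc([C:6]2=[CH:2][CH2:4][CH2:8][CH:7]=[CH:5]2)nc1`. The two chain ends are joined, so a six-membered carbon ring has closed, and the pyridyl group still hangs on C6. Which bonds have to change for that? C8-C4 forms. C8-C7 drops to a single bond, C5-C6 drops to a single bond, and C2-C4 drops to a single bond. In exchange C7-C5 rises to a double bond and C6-C2 rises to a double bond. One new bond, and the three double bonds of the chain reshuffled into two.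

That leaves you with questions that the drawings cannot settle. How high is the climb? Where along the way does the transition state lie? And how far apart are C8 and C4 at the places you stop to look?

Two conventions, then we walk. For the energies, the level is B3LYP-D3(BJ)/def2-SVP in the gas phase and the energies are given in electronic energy, unless something else is named; a barrier is counted from the minimum at the reactant end of the path. For the bonding, by bond order is meant the Wiberg bond order in the IAO basis, by charge the IAO charge.

Keep your eye on the two methylene ends, the pair of atoms that has to meet. At our opening stop on the reactant side of the summit, at 26% of the stretch of the path in which the bonds change the electronic energy at B3LYP-D3(BJ)/def2-SVP in the gas phase is 13.1 kcal/mol above the minimum at the reactant end of the path, with C8-C4 at 2.53 Å (bond order 0.15).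

Where is the summit itself? In the calculation, the transition state comes at 49% of the stretch of the path in which the bonds change. Is there any pause on the way, some halt between reactant and ring? Here the path runs in one stage. And how tall is the summit? The path's own level yields a barrier in electronic energy above the minimum at the reactant end of the path at B3LYP-D3(BJ)/def2-SVP in the gas phase that comes to 18.1 kcal/mol. Energies recomputed on the same geometries give a barrier in electronic energy above the minimum at the reactant end of the path at ωB97M-V/def2-TZVP//B3LYP-D3(BJ)/def2-SVP in the gas phase that comes to 22.3 kcal/mol.

Now cross over and go almost to the product end. Look once more at the same two carbon atoms, which in the drawn product are ordinary ring neighbours, and ask where the energy stands relative to the start: at 97% of the stretch of the path in which the bonds change the electronic energy at B3LYP-D3(BJ)/def2-SVP in the gas phase is 11.7 kcal/mol below the minimum at the reactant end of the path, with C8-C4 at 1.72 Å (bond order 0.95).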